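In `CC(=O)OC[C:9]1=[C:3](C(F)(F)F)[CH2:8][N:5]=[N:2][CH2:1]1>>CC(=O)OC[C:9]([C:3](C(F)(F)F)=[CH2:8])=[CH2:1].[N:5]#[N:2]`, two bonds have to be broken, C8-N5 and C1-N2, and no pair of atoms that is unbonded on the left is joined on the right. As drawn, from left to right, this step is a retro-Diels-Alder loss of dinitrogen from a 3,6-dihydropyridazine to a diene. The reactant `CC(=O)OC[C:9]1=[C:3](C(F)(F)F)[CH2:8][N:5]=[N:2][CH2:1]1` is a six-membered ring of the atoms C9, C3, C8, N5, N2 and C1, with one carbon-carbon double bond, C3-C9, and one nitrogen-nitrogen double bond, N2-N5. C8 and C1 are the two ring methylene carbons, and each links a ring nitrogen to a carbon of the carbon-carbon double bond. C3 bears the trifluoromethyl group. C9 bears an acetoxymethyl group, a methylene joined through oxygen to an acetyl group. C8 is bonded to C3 and C1 to C9, so the two bonds to be broken are inequivalent as drawn. N5 and N2 leave as `[N:5]#[N:2]`, in which N2-N5 rises to a triple bond. The remaining carbon framework is the open-chain diene `[CH2:1]=[C:9](COC(C)=O)[C:3](=[CH2:8])C(F)(F)F`, with the four-carbon chain C8, C3, C9, C1. In this diene, C8-C3 rises to a double bond, C9-C1 rises to a double bond, and C3-C9 drops to a single bond. C8 and C1 are the methylene ends of the chain, and neither product contains a ring. No atom in any of the three species carries a formal charge.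

Barriers are heights above the reactant at its lowest located minimum; a solvent model enters by single points alone, on the geometries optimised in the gas phase; all barriers rest on electronic energies from B3LYP-D3(BJ)/def2-SVP. This step's barrier stands at 10.2 kcal/mol in the gas phase and at 10.9 kcal/mol in a conductor-like polarizable continuum model of toluene: the change of medium shifts the barrier by +0.7 kcal/mol. In the class as counted, 345 steps, the shift of the barrier has +1.0 kcal/mol as its median and +0.5 kcal/mol to +1.2 kcal/mol as the span of eight in ten; this step belongs to those counted and lies within that span. Where a further step of this class comes in, to get the barrier in the conductor-like model of toluene, add 1.0 kcal/mol to the one in the gas phase, the margin being 0.5 kcal/mol, the span's greatest distance from the median; the margin tells how well the one medium's barrier can stand in for the other's, nothing on the continuum model's accuracy. Taking this step as the case, 10.2 kcal/mol plus 1.0 kcal/mol is 11.2 kcal/mol; the calculation in the conductor-like model of toluene gives 10.9 kcal/mol, a distance of 0.3 kcal/mol, inside the margin; had nothing been added, 0.7 kcal/mol would lie between the two.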